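Here is the step as drawn, and we begin with the groups on its reacting atoms: `COC/[CH:9]=[S+:7]/[O-:3].COC(=O)[C:5]#[C:6]C(F)(F)F>>COC[C@@H:9]1[S:7][O:3][C:5](C(=O)OC)=[C:6]1C(F)(F)F`. On the left, C9 carries a methoxymethyl group and one hydrogen, and it is double-bonded to S7, which carries O3. S7 bears a formal plus charge and O3 a formal minus charge. In the second molecule, C5 carries the ester group and C6 the trifluoromethyl group, and a triple bond joins these two carbons. Partner A is `COC/[CH:9]=[S+:7]/[O-:3]`, which bears O3, S7 and C9, and partner B is `COC(=O)[C:5]#[C:6]C(F)(F)F`, which bears C5 and C6.

The step drawn here, read from left to right, is a 1,3-dipolar cycloaddition of a sulfine (a thiocarbonyl oxide) to an alkyne.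

Let us write down the changes on the board. Two bonds form, C9-C6 and O3-C5. C9-S7 drops to a single bond, and C6-C5 drops from a triple to a double bond. S7 and O3 stay joined, by a link drawn single on both sides. The product as drawn is a five-membered ring.

Now, what might one expect from these groups alone? The forecaster reasoned that C9 carries the nucleophilic character of the dipole. It reasoned that the alkyne should take that attack at C6, the carbon beta to the ester. The forecaster judged that O3 should be the poorer nucleophile toward C5. It expected C9-C6 to be further along than O3-C5 at the transition state, and it expected O3-C5 to be the longer of the two there. The forecaster argued that both partners should be reactive, and it thought that lost translational and rotational freedom should lift the free-energy barrier above the electronic one.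

Now to the saddle point itself. The optimised structure, with a single imaginary frequency of 345i cm-1, has C9-C6 at 2.23 Å and O3-C5 at 2.14 Å at the transition state. The guess that O3-C5 would be the longer of the two did not hold. The forecast of 2.15 Å for C9-C6 came out 0.08 Å too short, which counts as a hit. For the oxygen end of the ring, the forecast of 2.45 Å for O3-C5 came out 0.31 Å too long. In the finished ring we meet C9-C6 measuring 1.51 Å at the product end of the path and O3-C5 measuring 1.34 Å.

By bond order is meant the Wiberg bond order in the IAO basis, by charge the IAO charge, at B3LYP-D3(BJ)/def2-SVP. The two new bonds at the saddle point show C9-C6 with a bond order of 0.33 at the transition state and O3-C5 with a bond order of 0.28. The three bonds of the old framework show C9-S7 with a bond order of 1.36, C6-C5 with a bond order of 2.39 and S7-O3 with a bond order of 1.18. Counted between the two ends of the path, C9-C6 has made 33% of its change in bond order, and O3-C5 has made 25% of its change in bond order. The blind forecast that C9-C6 would be further along than O3-C5 at the transition state has the numbers leaning in its favour: they put C9-C6 ahead, though not by enough on every measure for a firm call. What does the motion across the saddle look like? C9-C6 makes up 58% of the stretching of the two forming bonds in the imaginary mode, and O3-C5 makes up 42% of the stretching of the two forming bonds in the imaginary mode. The transition state is early, and along the path the bonds change in one stage.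

Which way does charge move as the partners meet? Partner A has given up 0.10 e of charge at the transition state, and partner B has taken up 0.10 e of charge at the transition state. Among the frontier orbitals, the gap from the HOMO of partner A to the LUMO of partner B at B3LYP-D3(BJ)/def2-SVP, 4.7 eV, is smaller than the gap from the HOMO of partner B to the LUMO of partner A at B3LYP-D3(BJ)/def2-SVP, 6.3 eV.

How high is the climb? The level is ωB97M-V/def2-TZVP//B3LYP-D3(BJ)/def2-SVP in the gas phase and the energies are given in free energy (harmonic, 1 M), unless something else is named; a barrier is counted from the complex of the two partners. Keeping the structures of the saddle point and of the minima on both sides as B3LYP-D3(BJ)/def2-SVP gave them, the barrier in free energy (harmonic, 1 M) above the complex of the two partners in the gas phase is 16.5 kcal/mol at B3LYP-D3(BJ)/def2-SVP, 17.1 kcal/mol at B3LYP/6-31G(d), 18.4 kcal/mol at M06-2X/6-311+G(d,p), 14.9 kcal/mol at PBE0-D3(BJ)/def2-SVP and 22.3 kcal/mol at ωB97M-V/def2-TZVP. On the height of that climb, the blind forecast of 21.0 kcal/mol for the barrier in free energy (harmonic, 1 M) above the complex of the two partners at ωB97M-V/def2-TZVP//B3LYP-D3(BJ)/def2-SVP in the gas phase came out 1.3 kcal/mol too low, which counts as a hit.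

Where does the step end? The path closes with a reaction energy of -46.6 kcal/mol in free energy (harmonic, 1 M) between the minima at the two ends of the path at ωB97M-V/def2-TZVP//B3LYP-D3(BJ)/def2-SVP in the gas phase.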